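To the forecaster, the first thing of note was the silyl group on the one saturated carbon of a five-membered ring. The step as drawn is `COc1ccccc1[C:7]1=[CH:2][CH:6]=[CH:3][C@H:4]1[SiH3:9]>>COc1ccccc1[C:7]1=[CH:4][C@H:3]([SiH3:9])[CH:6]=[CH:2]1`. Going around the ring, the atoms are C7, C2, C6, C3 and C4. In the reactant, C4 carries Si9 and is bonded to C3 and C7, C7 carries the aryl ring with its methoxy group, and the ring double bonds are C2-C7 and C3-C6. In the product, Si9 stands on C3, and the ring double bonds are C4-C7 and C6-C2. Si9-C4 breaks and Si9-C3 forms in the same step. C4-C7 and C6-C2 each rise to a double bond, and C3-C6 and C2-C7 each drop to a single bond. The step drawn here, read from left to right, is a [1,5]-sigmatropic shift of a silyl group around a cyclopentadiene ring.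

The forecaster pictured the silicon sliding across the ring edge between C3 and C4. At the transition state the silicon should bridge the two carbons more or less symmetrically. Both silicon-carbon distances should be stretched beyond a normal single bond, and the forecaster expected them to be of similar length. The breaking bond Si9-C4 was expected to be marginally the shorter of the two. The forecaster reasoned that silicon would be a good migrating atom because it was large and polarisable, with low-lying empty orbitals to accept electron density from the ring pi system. A long, soft silicon-carbon bond should stretch at low cost, and three-centre bonding should stabilise the bridged arrangement. The forecaster concluded that these features should ease the climb over the barrier. The aryl ring was thought to lower the barrier slightly by spreading charge in the bridged transition state. The forecaster assumed that this ring would stay conjugated with the ring diene at both ends of the step. It reasoned that the group would therefore do little to set the two ends apart, and that the step should be close to thermoneutral. With two closely matched ends and a bridged geometry, the transition state should be central.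

Turning to the energies, barriers are counted from the minimum at the reactant end of the path; unless something else is named they are given in electronic energy, in the gas phase, at ωB97M-V/def2-TZVP//B3LYP-D3(BJ)/def2-SVP. The calculation gives a 1.3 kcal/mol reaction energy in electronic energy between the minima at the two ends of the path at ωB97M-V/def2-TZVP//B3LYP-D3(BJ)/def2-SVP in the gas phase. The climb itself comes out as a barrier of 12.5 kcal/mol in electronic energy above the minimum at the reactant end of the path at ωB97M-V/def2-TZVP//B3LYP-D3(BJ)/def2-SVP in the gas phase. The blind forecast of 14.0 kcal/mol for the barrier in electronic energy above the minimum at the reactant end of the path at ωB97M-V/def2-TZVP//B3LYP-D3(BJ)/def2-SVP in the gas phase came out 1.5 kcal/mol too high, which counts as a hit.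

With the energies in hand, the geometry of the saddle point comes next. This structure has a single imaginary frequency of 358i cm-1. Along the route over it, the path runs in one stage. The two ends of the path have an Si9-C4 distance of 1.92 Å at the reactant end of the path and an Si9-C3 distance of 1.92 Å at the product end of the path. In the optimised saddle structure, the forming bond has an Si9-C3 distance of 2.15 Å at the transition state. The forecast of 2.26 Å for Si9-C3 came out 0.11 Å too long, which counts as a hit. The breaking bond has an Si9-C4 distance of 2.14 Å. The forecast of 2.22 Å for Si9-C4 came out 0.08 Å too long, which counts as a hit.

For the remaining figures, by bond order is meant the Wiberg bond order in the IAO basis, by charge the IAO charge, at B3LYP-D3(BJ)/def2-SVP. The ring of the saddle structure has a bond order of 1.30 for C4-C7 at the transition state and a bond order of 1.46 for C6-C2. Next to these stand a bond order of 1.33 for C3-C6 and a bond order of 1.38 for C2-C7. The migrating atom carries 0.65 e on Si9 at the reactant end of the path and 0.69 e on Si9 at the transition state. The carbon that loses it carries -0.35 e on C4 at the reactant end of the path and -0.24 e on C4 at the transition state. The carbon that receives it carries -0.16 e on C3 at the reactant end of the path and -0.24 e on C3 at the transition state. The two silicon-carbon bonds stand at a bond order of 0.43 for Si9-C3 and a bond order of 0.43 for Si9-C4. The two forming and breaking bonds have made 50% of their change in bond order on average. The blind forecast that the transition state would be central holds: the saddle point is central.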